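`c1ccc([C:7]#[N+:3][CH2-:8])cc1.Fc1c(F)c(F)c([C:4]#[CH:6])c(F)c1F>>Fc1c(F)c(F)c([C:4]2=[CH:6][CH2:8][N:3]=[C:7]2c2ccccc2)c(F)c1F`

`c1ccc([C:7]#[N+:3][CH2-:8])cc1.Brc1ccc([C:4]#[CH:6])cc1>>Brc1ccc([C:4]2=[CH:6][CH2:8][N:3]=[C:7]2c2ccccc2)cc1`

Taken from left to right as drawn, the one reaction is a 1,3-dipolar cycloaddition of a nitrile ylide to an alkyne and so is the other.

Common to the pentafluorophenyl member and the 4-bromophenyl member is the left-hand partner `[CH2-:8][N+:3]#[C:7]c1ccccc1`: a phenyl ring stands on C7, C7 is triply bonded to N3, and N3 is bonded to the methylene carbon C8, with a formal positive charge on N3 and a formal negative charge on C8. Also common is the terminal alkyne unit of the second left-hand partner, in which C4 is triply bonded to C6 and C6 carries a hydrogen. The right-hand side of each reaction is one molecule, built around a five-membered ring that holds one nitrogen atom. Its ring atoms, read in sequence, are C4, C6, C8, N3 and C7. Two bonds form, C7-C4 and C8-C6. C4-C6, a triple bond on the left-hand side, is a double bond on the right-hand side. The triple bond at nitrogen is likewise a double bond in the ring, and the product carries no formal charges. No bond is gone outright. The one group changed is the aryl group on C4: pentafluorophenyl in the one member, 4-bromophenyl in the other. On each side it stands directly on C4, an atom whose bonds change: on the alkyne carbon at the left, on the ring carbon at the right. The fluorine atoms and the bromine atom lie further off, on the ring of that group.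

The level B3LYP-D3(BJ)/def2-SVP and electronic energy are common to the four reaction energies; two reaction energies within 1.0 kcal/mol of each other are too close to call; otherwise the more negative one is named as the lower; either member's reaction energy is a difference between the separate, relaxed molecules of the two sides: right-hand side less left-hand side; the same structures, those optimised in the gas phase, are used in both media.

In the gas phase the pentafluorophenyl member shows a reaction energy of -93.1 kcal/mol, the 4-bromophenyl member one of -91.2 kcal/mol: the pentafluorophenyl member is lower in reaction energy by 1.9 kcal/mol.

In a conductor-like polarizable continuum model of toluene, -92.9 kcal/mol is computed as the reaction energy of the pentafluorophenyl member, -90.7 kcal/mol as that of the 4-bromophenyl member; the two differ by 2.2 kcal/mol, with the pentafluorophenyl member the lower.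

The 4-bromophenyl member's reaction energy less the pentafluorophenyl member's equals the energy of an exchange on paper, in which the 4-bromophenyl member's reaction runs forwards and the pentafluorophenyl member's backwards.

Between the gas phase and the conductor-like model of toluene the shifts in reaction energy are +0.2 kcal/mol for the pentafluorophenyl member, +0.5 kcal/mol for the 4-bromophenyl member; the difference reads +1.9 kcal/mol in the gas phase and +2.2 kcal/mol in the conductor-like model of toluene and so changes by 0.3 kcal/mol.

Within the class (175 counted pairs from 187 reactions), a pair's difference changes by a median of 0.2 kcal/mol, against 0.6 kcal/mol for a reaction energy alone, both as sizes; in eight pairs out of ten the change is 0.3 kcal/mol or less; a lower member is named in the gas phase in 99 pairs; in the conductor-like model of toluene that member stays lower in 93, gives way in none, and the call is too close in 6; this pair was itself counted.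

Given a further pair from this class, the difference in the gas phase serves as the estimate in the conductor-like model of toluene, to within 0.3 kcal/mol eight times out of ten; the lower member stays the lower in 93 of 99 pairs that can be ranked; single reaction energies are shifted at least twice as much, 0.6 kcal/mol against 0.2 kcal/mol in the median; the 0.3 kcal/mol reflects how the differences scatter, not how accurate the continuum model is.

In this pair the difference changes by 0.3 kcal/mol, within the rule's 0.3 kcal/mol; the ranking is the same both times: the pentafluorophenyl member lies lower in the gas phase and in the conductor-like model of toluene.

How often such an estimate holds was counted on some computed cases of the class; for further cases it may hold less often.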